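On the ring `C[c:2]1[n:5][cH:3][cH:11][n:1][n:10]1`, C2 carries the methyl group and sits between two ring nitrogens, N5 and N10. Across the ring, C11 carries only a hydrogen, with N1 on one side and C3 on the other. On the partner `[CH2:9]=[CH:8]C(=O)C(F)(F)F`, C8 carries the trifluoromethyl ketone group, and C9 is a bare methylene end. The first molecule is a six-membered ring with three nitrogens in it. Two bonds form in this step, C2-C8 and C11-C9, so the two alkene carbons bridge the ring across C2 and C11. In the drawn product, N10-N1 and N5-C3 are double bonds and C8-C9 is a single bond.

The forecaster started from these same drawings. It reasoned that the three ring nitrogens made the ring electron-poor. It reasoned that the ketone group made the alkene electron-poor as well. The methyl group on C2 was thought to give the ring only a small push. The forecaster concluded that the two partners were poorly matched, and it expected a barrier above that of a well-matched pair.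

The forecaster argued that the two new bonds would differ strongly. C11 should be the more accessible end of the ring, and C9 should be the natural end of the alkene to meet it. C2 and C8 would each be harder to reach, with the methyl group on one and the ketone group on the other. The forecaster concluded that C11-C9 should change ahead of C2-C8. It expected a single transition state and no intermediate, so the path would run in one stage. The forecaster judged that this transition state would be central, since the first bond would be well formed and the second would trail it.

Now for the calculation. Energies are given in electronic energy at B3LYP-D3(BJ)/def2-SVP in the gas phase, unless something else is named, and a barrier is counted from the complex of the two partners. By bond order is meant the Wiberg bond order in the IAO basis, by charge the IAO charge.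

The thing to watch along the path is the pair of gaps that have to close, the one from C2 to C8 and the one from C11 to C9. The place to begin is a point near the reactant end of the stretch. 3% into the stretch of the path in which the bonds change, the electronic energy at B3LYP-D3(BJ)/def2-SVP in the gas phase stands at 7.9 kcal/mol above the complex of the two partners; C2-C8 is 2.75 Å long (bond order 0.04), C11-C9 is 2.54 Å long (0.07).

From here the eye goes to the top of the climb. Where on the path does the transition state lie? The transition state lies at 48% of the stretch of the path in which the bonds change. At that spot, look again at the two gaps: 48% into the stretch of the path in which the bonds change, the electronic energy at B3LYP-D3(BJ)/def2-SVP in the gas phase stands at 20.6 kcal/mol above the complex of the two partners; C2-C8 is 2.39 Å long (bond order 0.26), C11-C9 is 1.94 Å long (0.50).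

How high is this top? The calculation gives a barrier of 20.6 kcal/mol in electronic energy above the complex of the two partners at B3LYP-D3(BJ)/def2-SVP in the gas phase. Beside it stands a barrier of 23.4 kcal/mol in electronic energy above the complex of the two partners at ωB97M-V/def2-TZVP//B3LYP-D3(BJ)/def2-SVP in the gas phase. On the height, the blind forecast of 25.0 kcal/mol for the barrier in electronic energy above the complex of the two partners at B3LYP-D3(BJ)/def2-SVP in the gas phase lies 4.4 kcal/mol over the calculated value. The blind forecast that the transition state would be central holds: judged by how far the bond changes have come, the transition state is central.

Do the two new bonds change together, or one after the other? At the transition state, C2-C8 is less advanced than C11-C9. Over the stretch as a whole, C11-C9 is half changed at 46% of the stretch of the path in which the bonds change, and C2-C8 is half changed at 66% of that stretch. As to the sequence, the blind forecast that C11-C9 would change before C2-C8 along the path holds: along the path C11-C9 changes before C2-C8. Over the whole path, the forecast that the path would run in one stage holds: along the path the bonds change in one stage.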